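In `Br[C:9]#[N+:8][O-:7].c1ccc([C:3](c2ccccc2)=[S:5])cc1>>Br[C:9]1=[N:8][O:7][C:3](c2ccccc2)(c2ccccc2)[S:5]1` the bonds to be made are C9-S5 and O7-C3. They close a ring of five atoms: C9, N8, O7, C3 and S5. No drawn bond breaks outright. S5-C3 drops to a single bond, and C9-N8 drops to a double bond.

What is changed between the two reactions? The partner `[S:5]=[C:3](c1ccccc1)c1ccccc1` is common to both. The other partner carries a bromine on C9 in the bromo member, `[O-:7][N+:8]#[C:9]Br`, and a hydrogen there in the hydrogen member, `[CH:9]#[N+:8][O-:7]`. The varied group stands directly on an atom that gains a bond. The two ends of the other new bond, O7 and C3, carry no such change.

What does this one swap on C9 do to the barrier? Unless something else is named, an energy here is an electronic energy at ωB97M-V/def2-TZVP on geometries from B3LYP-D3(BJ)/def2-SVP in the gas phase and a barrier is counted from the separated molecules. For the step drawn above, going from the hydrogen member to the bromo member lowers the barrier in electronic energy above the separated molecules at ωB97M-V/def2-TZVP//B3LYP-D3(BJ)/def2-SVP in the gas phase by 3.3 kcal/mol, from 7.6 kcal/mol to 4.3 kcal/mol.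

Now the transition state of each member, where the reacting atoms form a ring of five atoms. The bromine stands on C9. The bond to ask about is C9-S5, the one that C9 gains, and beside it O7-C3. Which of the two has come further in each member? Charges are IAO charges and bond orders are Wiberg bond orders in the IAO basis, at B3LYP-D3(BJ)/def2-SVP. At the transition state of the bromo member, C9-S5 is further along than O7-C3. Turning to the hydrogen member, at the transition state of the hydrogen member, O7-C3 is less advanced than C9-S5.

Where on the path do these saddle points stand? The transition state is early in both members.

What of the charges on the atoms that gain a bond, and of how evenly the two new bonds grow? Across the pair, the two members are about the same in the mean share of their change in bond order that the two forming bonds have made, the charge on C9, the charge on O7, the charge on S5, the charge on C3 and the synchronicity, all at the transition state.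

That leaves the end of the path: the ring `Br[C:9]1=[N:8][O:7][C:3](c2ccccc2)(c2ccccc2)[S:5]1` with bromine on C9, and the ring `C1=NOC(c2ccccc2)(c2ccccc2)S1` with hydrogen there. How much energy separates each of them from its starting molecules? The reaction energy in electronic energy between the separate, relaxed molecules of the two sides at ωB97M-V/def2-TZVP//B3LYP-D3(BJ)/def2-SVP in the gas phase for the bromo member, -49.0 kcal/mol, is lower than that for the hydrogen member, -41.8 kcal/mol.

One question remains, and it goes back to the barriers. The geometries come with energies of their own, and the pair can be read on those as well. What do the two barriers come to there? The barrier in electronic energy above the separated molecules at B3LYP-D3(BJ)/def2-SVP in the gas phase for the bromo member, -1.8 kcal/mol, is lower than that for the hydrogen member, 1.9 kcal/mol.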